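The 1,3-dioxolan-2-yl member: `C/[C:4](C1OCCO1)=[S+:7]\[O-:6].C[C:2]#[C:3]Br>>C[C@:4]1(C2OCCO2)[S:7][O:6][C:3](Br)=[C:2]1C`. The isopropyl member: `CC(C)/[C:4](C)=[S+:7]/[O-:6].C[C:2]#[C:3]Br>>CC(C)[C@@:4]1(C)[S:7][O:6][C:3](Br)=[C:2]1C`.

The pair shown is made of two reactions of a single class: from left to right as drawn, a 1,3-dipolar cycloaddition of a sulfine (a thiocarbonyl oxide) to an alkyne each time.

The single change between the two structures lies on C4: the 1,3-dioxolan-2-yl member carries a 1,3-dioxolan-2-yl ring there, and the isopropyl member an isopropyl group. On the left-hand side of each reaction stand two molecules. One is the sulfine, in which C4, bearing a methyl group as well as the varied group, is doubly bonded to S7, and S7, with a positive formal charge, bears O6, with a negative one. The other is the alkyne, with a triple bond C2-C3, a methyl group on C2 and a bromine atom on C3. On the right-hand side of each stands one molecule, with a five-membered ring of C4, S7, O6, C3 and C2. Two bonds form in both reactions: C4-C2 and O6-C3. No bond drawn on the left is absent on the right. C4-S7 drops to a single bond, C2-C3 is a double bond on the right, and the formal charges on S7 and O6 are gone. The varied group sits directly on C4, an atom whose bonds change: on the left on the carbon of the sulfine, on the right on a ring atom joined to S7 and C2.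

A reaction energy is, for both members, the difference between the separate, relaxed molecules of the two sides, left-hand side subtracted from right-hand side; what is compared throughout is the reaction energy at B3LYP-D3(BJ)/def2-SVP in the gas phase; the structures of reactants and products were optimised once, at B3LYP-D3(BJ)/def2-SVP, and their harmonic frequencies come from that level too; which member has the lower, that is the more negative, reaction energy is said only for differences above 1.0 kcal/mol; the conditions behind a free energy are an ideal gas at 1 atm for each molecule, and 298.15 K; where two molecules become one, the free motion of two is traded for vibration in one, and the entropy so lost puts the reaction energy in free energy above the electronic one.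

The reaction energies in electronic energy are -65.3 kcal/mol (the 1,3-dioxolan-2-yl member) and -61.3 kcal/mol (the isopropyl member), so that the 1,3-dioxolan-2-yl member lies 4.0 kcal/mol lower.

For the reaction energy in free energy the calculation returns -48.2 kcal/mol for the 1,3-dioxolan-2-yl member and -43.8 kcal/mol for the isopropyl member: a difference of 4.4 kcal/mol, and the 1,3-dioxolan-2-yl member lies lower.

The isopropyl member's reaction energy less the 1,3-dioxolan-2-yl member's equals the energy of an exchange on paper, in which the isopropyl member's reaction runs forwards and the 1,3-dioxolan-2-yl member's backwards.

The 1,3-dioxolan-2-yl member's reaction energy shifts by +17.1 kcal/mol between electronic energy and free energy; the isopropyl member's shifts by +17.5 kcal/mol; the difference was +4.0 kcal/mol and becomes +4.4 kcal/mol: a change of 0.4 kcal/mol.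

Within the class (566 counted pairs from 461 reactions), a pair's difference changes by a median of 0.6 kcal/mol, against 17.2 kcal/mol for a reaction energy alone, both as sizes; in eight pairs out of ten the change is 1.0 kcal/mol or less; of 435 pairs with a lower member in electronic energy, that member is still the lower in free energy in 403, the other one in none, and the call is too close in 32; this pair is part of that count.

Looking ahead to the next pair of this class, no correction is applied: the difference in electronic energy is taken over in free energy, and eight times out of ten that misses by 1.0 kcal/mol or less; the ranking is kept in 403 of 435 ranked pairs; single reaction energies are shifted at least twice as much, 17.2 kcal/mol against 0.6 kcal/mol in the median; the accuracy of the harmonic treatment is not what these counts test.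

This pair's own difference changes by 0.4 kcal/mol between the two settings, within the rule's 1.0 kcal/mol; and the 1,3-dioxolan-2-yl member keeps the lower reaction energy from electronic energy to free energy.

How often such an estimate holds was counted on some computed cases of the class; for further cases it may hold less often.

The def2-SVP basis is too small for the bonds of oxidised sulfur. The electronic reaction energies are better taken from ωB97M-V/def2-TZVP, which on the same geometries gives -54.9 kcal/mol for the 1,3-dioxolan-2-yl member and -51.3 kcal/mol for the isopropyl member.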